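As drawn, the two reactions `FC(F)(F)c1cccc(C[S:1][O:7][CH2:2][C:6]#[CH:9])c1>>FC(F)(F)c1cccc(C[S@@:1]([CH:9]=[C:6]=[CH2:2])=[O:7])c1` and `O=CC[S:1][O:7][CH2:2][C:6]#[CH:9]>>O=CC[S@@:1]([CH:9]=[C:6]=[CH2:2])=[O:7]` share one reacting framework. In both reactants, O7 links S1 to the methylene carbon C2. C2 is bonded to C6, and C6 carries the triple bond to the terminal carbon C9. On its other side, S1 carries a second methylene carbon, and none of the bonds of that carbon change. This carbon holds the one group that varies: 3-(trifluoromethyl)phenyl in the first member, formyl in the second. The varied group therefore sits on no reacting atom and on no atom that gains or loses a bond; it stands one atom beyond S1.

The products show what must happen in the single step. C9-S1 forms and C2-O7 breaks. C6-C2 rises to a double bond, and O7-S1 rises to a double bond. C9-C6, triple as drawn on the left, is double on the right. At the transition state the reacting atoms S1, O7, C2, C6 and C9 form a ring of five atoms.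

Does a change this far out reach the barrier, and in which direction? Which of the two bonds at the transition state responds to it, the new one at sulfur or the breaking one at oxygen? And where does each step end?

Energies come next, and with them a convention: barriers are counted from the reactant at its lowest located minimum; unless something else is named they are given in electronic energy, in the gas phase, at ωB97M-V/def2-TZVP//B3LYP-D3(BJ)/def2-SVP. For the exchange of the two groups, going from the 3-(trifluoromethyl)phenyl member to the formyl member raises the barrier in electronic energy above the reactant at its lowest located minimum at ωB97M-V/def2-TZVP//B3LYP-D3(BJ)/def2-SVP in the gas phase by 1.2 kcal/mol, from 24.2 kcal/mol to 25.4 kcal/mol.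

Each transition state now deserves a look of its own. Progress at the bonds is read from bond orders, and the bond orders are of Wiberg's kind, in the IAO basis, at B3LYP-D3(BJ)/def2-SVP. Placed on the path, the transition state is central in both members.

The varied group stands one atom beyond S1. The next bond to ask about is C9-S1. The optimised structures show lengths of 2.36 Å for C9-S1 and 1.86 Å for C2-O7 at the transition state of the 3-(trifluoromethyl)phenyl member and lengths of 2.35 Å for C9-S1 and 1.94 Å for C2-O7 at the transition state of the formyl member. Set side by side, the two members are about the same in the C9-S1 distance and the share of its change in bond order that C9-S1 has made, all at the transition state.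

What happens at the oxygen end of the ring? C2-O7 at the transition state of the formyl member, 1.94 Å, is longer than that bond at the transition state of the 3-(trifluoromethyl)phenyl member, 1.86 Å. In terms of bond order, the share of its change in bond order that C2-O7 has made at the transition state of the formyl member, 54%, is larger than that at the transition state of the 3-(trifluoromethyl)phenyl member, 47%. How do the two bonds stand against each other within one structure? C2-O7 and C9-S1 are about equally far along at the transition state of the 3-(trifluoromethyl)phenyl member.

Where does each step end? The reaction energy in electronic energy between the separate, relaxed molecules of the two sides at ωB97M-V/def2-TZVP//B3LYP-D3(BJ)/def2-SVP in the gas phase for the formyl member, -2.6 kcal/mol, is higher than that for the 3-(trifluoromethyl)phenyl member, -4.9 kcal/mol.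

Does the C2-O7 distance at the transition state go with the barrier in this pair?

In this pair the lower barrier in electronic energy above the reactant at its lowest located minimum at ωB97M-V/def2-TZVP//B3LYP-D3(BJ)/def2-SVP in the gas phase goes with the shorter C2-O7 distance at the transition state.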